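Start with the drawing and with what stands on or next to the reacting atoms: `C[C:9](=[CH2:1])[C:5](c1ccc(C#N)cc1)=[N+:6]=[N-:7]>>C[C:9]1=[C:5](c2ccc(C#N)cc2)[N:6]=[N:7][CH2:1]1`. The step drawn here, read from left to right, is a 1,5-electrocyclisation of a vinyldiazo compound to a 3H-pyrazole. On the left, C5 is the diazo carbon: it bears a benzene ring with a cyano group para to the point of attachment, and it is double-bonded to N6, which is double-bonded to the end nitrogen N7. N6 carries a formal plus charge and N7 a formal minus charge. The other neighbour of C5 is C9, a vinyl carbon that bears a methyl group and is double-bonded to C1, a methylene end with two hydrogens. The reactant is an open chain of five heavy atoms from C1 to N7, and the new bond C1-N7 forms between its two ends. C1-C9 and C5-N6 drop to single bonds, and C9-C5 rises to a double bond. On the right stands a five-membered ring with no formal charges, made of C1, C9, C5, N6 and N7. C1 is its one saturated ring atom. The structures are the gas-phase ones throughout, and a solvent model is laid on them in single-point calculations; barriers are heights above the reactant at its lowest located minimum; the barriers told here are electronic energies, all at B3LYP-D3(BJ)/def2-SVP. For this step a barrier of 23.3 kcal/mol in a conductor-like polarizable continuum model of acetonitrile stands beside one of 22.7 kcal/mol in the SMD (solvation model based on density) continuum model of acetonitrile: a change of -0.6 kcal/mol. Taking the 97 counted steps of the class together, the barrier shifts by a median of -0.6 kcal/mol, in eight of ten steps by -0.7 kcal/mol to -0.3 kcal/mol; this step, itself counted, lies within that span. If a further step of this class is in question, the barrier in the SMD model of acetonitrile is estimated as the one in the conductor-like model of acetonitrile less 0.6 kcal/mol; that estimate has a margin of 0.3 kcal/mol, the farthest that the span runs from its median; that margin is on the change of model alone. For the step at hand, 23.3 kcal/mol less 0.6 kcal/mol gives 22.7 kcal/mol, the very value computed in the SMD model of acetonitrile, to the tenth; with nothing taken off the gap would be 0.6 kcal/mol.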